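A forecaster working blind could see the drawn structures, the bonds that change, the level and the medium; it could see no number of the calculation. The reaction as drawn is `c1(O)cc2c(C[N:1](C[C@@H]2O)Cc2ccc(cc2)-c2ccccc2)cc1.[CH3:2][Cl:7]>>Oc1ccc2c(c1)[C@@H](O)C[N@@+:1](Cc1ccc(-c3ccccc3)cc1)([CH3:2])C2.[Cl-:7]`. The step is an SN2 attack on an alkyl halide by a tertiary amine. N1 is a ring nitrogen bonded to three carbons, one of them the methylene carbon of a biphenylmethyl arm. That ring is fused to a benzene ring bearing a hydroxyl group, and a second hydroxyl group stands on a carbon of the nitrogen ring. C2 is the methyl carbon of the chloromethane, and Cl7 is its chlorine. N1-C2 forms and C2-Cl7 breaks. Both reactants are neutral. In the product, N1 bears four carbons and a formal positive charge, and Cl7 is a chloride ion.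

The forecaster reasoned that separating charge between two neutral reactants would be costly without any surroundings to stabilize it. The alkyl groups on N1 and the polarizable biphenyl group should stabilize the growing positive charge. The benzylic carbons and the nearby hydroxyl group should lower the nucleophilicity of N1 slightly. A contact from that hydroxyl group to the departing chloride might help, but the forecaster expected a small net gain from it. The forecaster judged that these effects would combine into one figure for the free barrier. The forecaster reasoned that a strongly uphill step toward an ion pair would have a late transition state. It expected C2-Cl7 to be stretched well beyond its normal length. It expected N1-C2 to be fairly short, though clearly longer than in the finished ammonium.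

Both energies and geometries are those of OrbMol v2, which is a neural network potential. For the numbers below, numbers mean gas-phase free energy (low modes treated after Grimme, 298 K, 1 atm), counted from the complex of both partners, unless noted. For the step as drawn, the calculation shows a barrier of 32.5 kcal/mol. The blind guess of 24.0 kcal/mol for the barrier lay 8.5 kcal/mol too low. A single initial conformer stands behind the barrier.

Next come charges and bonds at the saddle point, and bond orders (Wiberg) and charges were computed with GFN2-xTB. On the two reacting molecules, the substrate has given up charge at the transition state, and the chloromethane has taken up charge at the transition state.

The breaking bond comes next. In the reactant the structure has C2-Cl7 of length 1.79 Å at the reactant end, and the saddle point has C2-Cl7 of length 2.34 Å in the transition structure. The guess of 2.40 Å for C2-Cl7 proved 0.06 Å too long. The same structure carries a C2-Cl7 bond order of 0.49.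

For the new bond, the saddle point carries an N1-C2 bond order of 0.43, and the product has an N1-C2 separation of 1.52 Å at the end of the path. The optimised saddle point itself has N1-C2 of length 1.91 Å at the transition state. The guess of 1.98 Å for N1-C2 ended up 0.07 Å too long. The potential was fitted to ωB97M-V/def2-TZVPD.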